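The groups at the reacting atoms can be read directly from the reaction as drawn: `COC(=O)[c:11]1[n:8][n:10][cH:4][n:1][n:5]1.CC[C:2]#[C:7]C>>CC[C:2]1=[C:7](C)[C@@H:4]2[N:10]=[N:8][C@@:11]1(C(=O)OC)[N:5]=[N:1]2`. The step drawn here, read from left to right, is a Diels-Alder reaction of an azine with an alkyne.

The azine, `COC(=O)[c:11]1[n:8][n:10][cH:4][n:1][n:5]1`, is a six-membered ring of four nitrogen atoms and two carbon atoms, and two nitrogens separate C11 from C4 on either side of the ring. C11 bears a methyl ester group, attached through its carbonyl carbon, and C4 bears one hydrogen. Each of these carbons has two ring nitrogens as neighbours: N5 and N8 on C11, N1 and N10 on C4. The nitrogens stand in two bonded pairs, N5-N1 and N8-N10. The alkyne, `CC[C:2]#[C:7]C`, has its triple bond inside the chain: C2 carries an ethyl group, C7 carries a methyl group, and neither carries a hydrogen.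

The new bond C11-C2 joins the ester-bearing ring carbon to the ethyl-bearing alkyne carbon. The new bond C4-C7 joins the ring carbon with the hydrogen to the methyl-bearing alkyne carbon. Within the azine, C11-N5, C11-N8, N1-C4 and N10-C4 each drop to a single bond, and N5-N1 and N8-N10 each rise to a double bond. The triple bond C2-C7 becomes a double bond.

The product, `CC[C:2]1=[C:7](C)[C@H:4]2[N:1]=[N:5][C@:11]1(C(=O)OC)[N:8]=[N:10]2`, has a new bicyclic skeleton: C11 and C4 are bridgeheads joined by three bridges of two atoms each, and both are drawn as stereocentres.

Measured from the separated molecules, the two barriers share one level, B3LYP-D3(BJ)/def2-SVP, which also gave geometries and harmonic frequencies; each gas counts as ideal, 1 atm, 298.15 K; in this class two molecules meet at the saddle point. Zero-point energy, thermal enthalpy and entropy all change on the way up; the first two changes, and minus the temperature times the third, make the electronic barrier a free energy of activation. This step's barrier: 9.7 kcal/mol in electronic energy, 26.5 kcal/mol in free energy; the correction is +16.8 kcal/mol. The entropy term alone comes to +16.3 kcal/mol: at the saddle point two molecules move as one unit, and free motion has turned into vibration. The median of the corrections over 182 counted steps of this class is +14.5 kcal/mol; between +12.5 kcal/mol and +16.4 kcal/mol lie four of five; the step told here lies over that range. The electronic barrier of a further step, raised by 14.5 kcal/mol, estimates the barrier in free energy; the margin, 2.0 kcal/mol, was enough for at least four in five counted steps. Here: 24.2 kcal/mol by the sum, 26.5 kcal/mol by the calculation: 2.3 kcal/mol apart, outside the margin.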